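Take the structures as drawn, class, and start with what sits on the reacting atoms. `Cl[C:7]#[N+:4][N-:6]c1ccccc1.C1COC([C:9]#[CH:2])O1>>Cl[c:7]1[n:4][n:6](-c2ccccc2)[c:9](C2OCCO2)[cH:2]1` On the left you have two molecules. Take the one with the chlorine. C7 carries the chlorine atom and is triple-bonded to N4, N4 has the formal positive charge, and N6 has the formal negative charge and carries a phenyl ring. You can see that each end of this chain has its own group: chlorine on C7, phenyl on N6. In the other molecule, C2-C9 is a triple bond as drawn. What sits on its two carbons? C2 carries a single hydrogen, and C9 carries a dioxolane ring, attached through the carbon between the two oxygen atoms of that ring.

Now compare the two sides of the arrow. C7-C2 forms and N6-C9 forms, so a ring of five atoms closes, made up of C7, N4, N6, C9 and C2. Each group stays where it was: chlorine on C7, phenyl on N6, the dioxolane ring on C9, hydrogen on C2. In the drawn product, then, the phenyl-bearing N6 sits next to C9, the carbon with the dioxolane ring.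

As drawn, from left to right, this step is a 1,3-dipolar cycloaddition of a nitrile imine to an alkyne.

Where does the transition state lie? The transition state lies at 17% of the stretch of the path in which the bonds change.

Before you read any energy, you need two conventions. Unless something else is named, an energy here is an electronic energy at B3LYP-D3(BJ)/def2-SVP in the gas phase, and a barrier is counted from the complex of the two partners. Also, by bond order is meant the Wiberg bond order in the IAO basis.

Look at C7-C2 and N6-C9 at that place. At 17% of the stretch of the path in which the bonds change the electronic energy at B3LYP-D3(BJ)/def2-SVP in the gas phase is 5.5 kcal/mol above the complex of the two partners, with C7-C2 at 2.37 Å (bond order 0.19), N6-C9 at 2.56 Å (0.12).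

How high is the climb? The calculation gives a barrier of 5.5 kcal/mol in electronic energy above the complex of the two partners at B3LYP-D3(BJ)/def2-SVP in the gas phase, next to a barrier of 8.7 kcal/mol in electronic energy above the complex of the two partners at ωB97M-V/def2-TZVP//B3LYP-D3(BJ)/def2-SVP in the gas phase.

How far have the two forming bonds come at this transition state? At the transition state the two forming bonds stand, on average, at 12% of their change in bond order; under 40% counts as early and over 60% as late, so it is early; the per cent of the stretch measures something else, the place on the way.

Along the path the bonds change in one stage.

Now move on along the path and look at the same two bonds, C7-C2 and N6-C9. At 76% of the stretch of the path in which the bonds change the electronic energy at B3LYP-D3(BJ)/def2-SVP in the gas phase is 48.3 kcal/mol below the complex of the two partners, with C7-C2 at 1.51 Å (bond order 1.11), N6-C9 at 1.86 Å (0.83).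

From the point at 76% of that stretch the energy has 61.6 kcal/mol yet to fall to the minimum at the product end of the path. The calculation finds a reaction energy in electronic energy between the minima at the two ends of the path at B3LYP-D3(BJ)/def2-SVP in the gas phase that comes to -109.9 kcal/mol.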